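The forecaster's first thought on seeing the structures was to ask which ends of the two molecules have to meet. The drawing answers that: `C[CH:7]=[N+:3]=[N-:2].C[C:4](C1CC1)=[CH2:6]>>C[C@H:7]1[N:3]=[N:2][C@:4](C)(C2CC2)[CH2:6]1`. The step drawn here, read from left to right, is a 1,3-dipolar cycloaddition of a diazo compound to an alkene. Partner A is `C[CH:7]=[N+:3]=[N-:2]`, which bears N2, N3 and C7, and partner B is `[CH2:6]=[C:4](C)C1CC1`, which bears C4 and C6.

Read as a synthetic chemist reads a scheme, C7-C6 forms and N2-C4 forms, and the product is a ring of five atoms holding C7, N3, N2, C4 and C6. C7-N3 drops to a single bond and C6-C4 drops to a single bond. C7 keeps its methyl group, C4 keeps its methyl group and its cyclopropyl group, and C6 is the unsubstituted end of the alkene.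

The forecaster reasoned that C7 was the nucleophilic end of the diazo compound and that N2 was its electrophilic end. It expected C7 to reach for C6, the end with the least substitution. N2 should then close onto the substituted carbon C4. The forecaster judged that both new bonds would form in one go and that no bond would be fully broken. The forecaster reasoned that the step would therefore give off energy, so the transition state should stand on the early side. The forecaster argued that the substitution at C4 would hold N2-C4 back. It also thought that a nitrogen-carbon interaction would be weaker by nature. C7-C6 should be the tighter of the two at the transition state, and N2-C4 should still be long and loosely engaged. The forecaster reasoned that the alkene had no electron-withdrawing group to pull the diazo compound in. It expected the two groups at C4 to add cost as N2 came near. The methyl group on C7 should help a little. The forecaster guessed one figure for the barrier above the loosely bound complex and one length for each new bond.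

Now the optimised saddle point. The carbon side of the forming ring has C7-C6 at 2.24 Å at the transition state. The forecast of 2.20 Å for C7-C6 was 0.04 Å too short, which counts as a hit. On the nitrogen side the calculation has N2-C4 at 2.33 Å. The forecast of 2.70 Å for N2-C4 was 0.37 Å too long. For scale, the finished ring has C7-C6 at 1.54 Å at the product end of the path and N2-C4 at 1.51 Å.

How far have the bonds come at the saddle point? By bond order is meant the Wiberg bond order in the IAO basis, at B3LYP-D3(BJ)/def2-SVP. The new bonds carry a C7-C6 bond order of 0.34 at the transition state and an N2-C4 bond order of 0.26. Among the old bonds the same structure shows a C7-N3 bond order of 1.29, a C6-C4 bond order of 1.57 and an N3-N2 bond order of 2.26. On the way from the partners to the ring, C7-C6 has made 35% of its change in bond order, and N2-C4 has made 27% of its change in bond order. The two forming bonds have made 31% of their change in bond order on average. The blind forecast that the transition state would be early holds: this is an early transition state.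

The energy comes next. The level is M06-2X/def2-TZVP//B3LYP-D3(BJ)/def2-SVP in the gas phase, the energies are given in electronic energy and a barrier is counted from the complex of the two partners, unless something else is named. The orbitals give a starting look at the two molecules. Partner A brings the HOMO of partner A at -5.7 eV at B3LYP-D3(BJ)/def2-SVP and the LUMO of partner A at -1.2 eV at B3LYP-D3(BJ)/def2-SVP. Partner B brings the HOMO of partner B at -6.6 eV at B3LYP-D3(BJ)/def2-SVP and the LUMO of partner B at 0.4 eV at B3LYP-D3(BJ)/def2-SVP. Across the pair, the gap from the HOMO of partner A to the LUMO of partner B at B3LYP-D3(BJ)/def2-SVP, 6.1 eV, is larger than the gap from the HOMO of partner B to the LUMO of partner A at B3LYP-D3(BJ)/def2-SVP, 5.4 eV. On the level of the geometry itself, the climb is a barrier of 16.8 kcal/mol in electronic energy above the complex of the two partners at B3LYP-D3(BJ)/def2-SVP in the gas phase. The price of changing shape comes next, set against what the two partners offer each other once they are close. The 18.2 kcal/mol of electronic energy to distort partner A, the 6.5 kcal/mol of electronic energy to distort partner B and the electronic interaction energy of -13.4 kcal/mol between them add up to the barrier of 11.3 kcal/mol in electronic energy above the separated molecules at B3LYP-D3(BJ)/def2-SVP in the gas phase. One caution: in a basis of this size each partner borrows the other's basis functions once the two are close, which lowers the complex and the transition state by a few kcal/mol against the separated molecules (basis-set superposition).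

What does a surrounding medium do to that barrier? The barrier, counted from the separated molecules, moves by 0.8 kcal/mol on the way from the gas phase into a conductor-like polarizable continuum model of acetonitrile, at B3LYP-D3(BJ)/def2-SVP, in electronic energy: the two values count as about the same. The barrier, counted from the separated molecules, moves by 0.5 kcal/mol on the way from the gas phase into a conductor-like polarizable continuum model of toluene, at B3LYP-D3(BJ)/def2-SVP, in electronic energy: the two values count as about the same.

Turning to the whole step, the calculation has a -34.6 kcal/mol reaction energy in electronic energy between the minima at the two ends of the path at M06-2X/def2-TZVP//B3LYP-D3(BJ)/def2-SVP in the gas phase. Last comes the height of the climb from the complex. It comes out as a barrier of 20.3 kcal/mol in electronic energy above the complex of the two partners at M06-2X/def2-TZVP//B3LYP-D3(BJ)/def2-SVP in the gas phase. The blind forecast of 17.5 kcal/mol for the barrier in electronic energy above the complex of the two partners at M06-2X/def2-TZVP//B3LYP-D3(BJ)/def2-SVP in the gas phase was 2.8 kcal/mol too low.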